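`C[C@H:8]1[CH:9]=[C:2](C=O)[CH2:7][C:6]1=[O:1]>>C/[CH:8]=[CH:9]/[C:2](C=O)=[CH2:7].[C-:6]#[O+:1]`

`C[C@H:8]1[CH:9]=[C:2](c2ccc(C#N)cc2)[CH2:7][C:6]1=[O:1]>>C/[CH:8]=[CH:9]/[C:2](c1ccc(C#N)cc1)=[CH2:7].[C-:6]#[O+:1]`

The two reactions shown share their class: either one, taken from left to right as drawn, is a cheletropic loss of carbon monoxide from a cyclic ketone to a diene.

The single change between the two reactions is the group on C2: a formyl group in the formyl member, a 4-cyanophenyl group in the 4-cyanophenyl member. On the left-hand side of each reaction stands one molecule, a five-membered cyclic ketone with a double bond in the ring. On the right-hand side stand two molecules, an open-chain diene and carbon monoxide. In both members two bonds break, C8-C6 and C7-C6, the two ring bonds to the carbonyl carbon. C6 and O1 make up the carbon monoxide, where C6-O1 is a triple bond. C8-C9 rises to a double bond, and so does C2-C7, with C7 as a methylene end. C9-C2 drops to a single bond. C8, a stereocentre on the left-hand side, is an alkene carbon on the right-hand side, its double bond drawn trans. On both sides the changed group sits directly on C2, an atom whose bonds change. On the left-hand side C7 links C2 to C6. On the right-hand side C2 is the inner diene carbon, double-bonded to C7 and single-bonded to C9. The formyl group is attached through its carbonyl carbon. The 4-cyanophenyl group is attached through a ring carbon, and its cyano group stands further off, on the ring carbon opposite.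

The reaction energies compared are electronic ones, from the single level B3LYP-D3(BJ)/def2-SVP; for both members the reaction energy is taken between the separate, relaxed molecules of the two sides, right-hand side less left-hand side; in the solvent model no structure is relaxed again: reactants and products stand as optimised in the gas phase; which member has the lower, that is the more negative, reaction energy is said only for differences above 1.0 kcal/mol. The formyl member's reaction energy in the gas phase amounts to 28.5 kcal/mol, the 4-cyanophenyl member's to 30.0 kcal/mol; the two differ by 1.5 kcal/mol, with the formyl member the lower. For the reaction energy in a conductor-like polarizable continuum model of toluene the calculation returns 30.1 kcal/mol for the formyl member and 31.6 kcal/mol for the 4-cyanophenyl member; the two differ by 1.5 kcal/mol, with the formyl member the lower. The difference, the 4-cyanophenyl member's reaction energy less the formyl member's, is itself a reaction energy: that of a formal exchange, the 4-cyanophenyl member's reaction run forwards and the formyl member's run backwards. Between the gas phase and the conductor-like model of toluene the shifts in reaction energy are +1.6 kcal/mol for the formyl member, +1.6 kcal/mol for the 4-cyanophenyl member; the difference is +1.5 kcal/mol both times: unchanged to the tenth. In this class, where 320 pairs of 264 reactions are counted, by size, reaction energies shift by 1.3 kcal/mol in the median and differences change by 0.2 kcal/mol; eight in ten differences change by no more than 0.4 kcal/mol; of 192 pairs with a lower member in the gas phase, that member is still the lower in the conductor-like model of toluene in 178, the other one in none, and the call is too close in 14; that count includes this pair. For a pair of the class that was not counted, take the difference in the conductor-like model of toluene to be its value in the gas phase: within 0.4 kcal/mol of that value eight times out of ten; of the 192 ranked pairs the ranking survives in 178; the 0.2 kcal/mol of a difference compares with 1.3 kcal/mol for a reaction energy on its own: at least double; the 0.4 kcal/mol reflects how the differences scatter, not how accurate the continuum model is. The rule holds exactly here: the difference is the same to the tenth at both settings; the ranking is the same both times: the formyl member lies lower in the gas phase and in the conductor-like model of toluene.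

How often such an estimate holds was counted on some computed cases of the class; for further cases it may hold less often.

The gas-phase reaction energies are better taken from ωB97M-V/def2-TZVP, which on the same geometries gives +24.5 kcal/mol for the formyl member and +24.4 kcal/mol for the 4-cyanophenyl member. By those values the two reaction energies are too close to rank. In toluene, by the same solvent shifts as above, they become +26.1 kcal/mol for the formyl member and +26.0 kcal/mol for the 4-cyanophenyl member, so there the two reaction energies are too close to rank.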